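The forecaster thought first about charge on seeing these structures. The reaction as drawn is `c12c(cccc1)[nH]c(C[N:8](C(CO)(CO)C)CCC[CH2:1][Br:2])n2>>C1C[N+:8](C(CO)(CO)C)([CH2:1]C1)Cc1[nH]c2ccccc2n1.[Br-:2]`. The drawing shows a displacement of bromide by an amine of the same chain, which closes a ring.

The forecaster reasoned that two neutral ends would become separated charges. It argued that such a separation would be poorly rewarded in the gas phase. The forecaster expected a strongly stretched carbon-bromine bond at the transition state. It also expected the new N8-C1 bond to be substantially formed but short of finished.

The forecaster judged the five-membered closure favourable. It thought the chain could bring nitrogen, carbon and bromine nearly into line with ease. The forecaster reasoned that the groups around N8 should raise the barrier somewhat. It expected the hydroxyl groups, and perhaps the benzimidazole hydrogen, to stabilize the departing bromide through weak contacts. The forecaster reasoned that these contacts would strengthen as charge builds and lower the barrier. It thought the benzimidazole ring should support the growing positive charge. The forecaster assumed that the benzimidazolylmethyl and hydroxyl-bearing groups would slightly reduce the nucleophilicity of N8. From these points the forecaster inferred one barrier height and two lengths at the transition state.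

The origin of both energies and geometries is a neural network potential, OrbMol v2. The measure is gas-phase electronic energy, from the path's first minimum.

For the height of this step, the calculation arrives at a 27.8 kcal/mol barrier. The blind guess of 21.0 kcal/mol for the barrier lay 6.8 kcal/mol too low. The energy balance of the step is a reaction energy that comes to -12.4 kcal/mol from the first minimum to the last, with the products together as an ion pair. The path was traced from one initial conformer.

Now the saddle point itself. GFN2-xTB supplied the bond orders, of Wiberg's kind. The two changing bonds appear there as N8-C1 with a bond order of 0.32 in the transition structure and C1-Br2 with a bond order of 0.55.

The bromine side comes next in lengths. The optimised structures carry C1-Br2 at 1.95 Å at the reactant end of the path and C1-Br2 at 2.49 Å at the transition state. The forecast of 2.55 Å for C1-Br2 was 0.06 Å too long.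

On the nitrogen side, the structures carry N8-C1 at 1.52 Å at the path's end and N8-C1 at 2.08 Å at the saddle point. The forecast of 2.05 Å for N8-C1 ended up 0.03 Å too short. The potential approximates ωB97M-V in def2-TZVPD.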